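What is the barrier of this step, and what does that one number stand for?

In `O=[C:3]=[C:7](c1ccco1)c1ccco1`, C7 bears two furan rings and C3 bears the oxygen atom. In `CO[C:4]#[CH:5]`, C4 bears the methoxy group and C5 bears one hydrogen atom. These two molecules give `CO[C:4]1=[CH:5][C:7](c2ccco2)(c2ccco2)[C:3]1=O`. The step drawn here, read from left to right, is a [2+2] cycloaddition of a ketene with an alkyne to a cyclobutenone. Two bonds form, C7-C5 and C3-C4. C7-C3 drops to a single bond, and C4-C5 goes from triple to double as drawn. The product holds a four-membered ring.

Several questions are open. How high is the saddle point between these two ends? From which point is it counted? What happens to the number when the same structures are taken to another level of theory? And what happens when a continuum solvent surrounds them?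

Energies are given in electronic energy at ωB97M-V/def2-TZVP//B3LYP-D3(BJ)/def2-SVP in the gas phase and a barrier is counted from the separated molecules, unless something else is named. Counted in this way, the step has a 21.4 kcal/mol barrier at ωB97M-V/def2-TZVP//B3LYP-D3(BJ)/def2-SVP in the gas phase, in electronic energy, above the separated molecules.

The two molecules can also meet in a complex, and this minimum at the reactant end of the path is a starting point of its own. The same saddle point then has a 25.8 kcal/mol barrier at ωB97M-V/def2-TZVP//B3LYP-D3(BJ)/def2-SVP in the gas phase, in electronic energy, above the complex of the two partners. The distance between the two zeros can also be read at the level of the geometry optimisation. Counted from the complex of the two partners the barrier in electronic energy at B3LYP-D3(BJ)/def2-SVP in the gas phase is 6.1 kcal/mol higher than counted from the separated molecules. The depth of the complex is no sharp number here: in a double-zeta basis close partners borrow each other's basis functions, and that lowers both the complex and the transition state by a few kcal/mol against the separated molecules.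

Now the structures stay fixed and only the energy method changes. One set of structures, the saddle point and the minima on both sides as optimised at B3LYP-D3(BJ)/def2-SVP, gives a barrier in electronic energy above the separated molecules in the gas phase of 13.8 kcal/mol at B3LYP-D3(BJ)/def2-SVP, 11.4 kcal/mol at B3LYP-D3(BJ)/6-31G(d), 20.8 kcal/mol at M06-2X/6-311+G(d,p) and 21.4 kcal/mol at ωB97M-V/def2-TZVP. Two of these values can be set against the level of the geometries. First, from B3LYP-D3(BJ)/def2-SVP to B3LYP-D3(BJ)/6-31G(d)//B3LYP-D3(BJ)/def2-SVP the barrier, counted from the separated molecules, falls by 2.4 kcal/mol; both barriers are in electronic energy in the gas phase. Next, from B3LYP-D3(BJ)/def2-SVP to M06-2X/6-311+G(d,p)//B3LYP-D3(BJ)/def2-SVP the barrier, counted from the separated molecules, rises by 7.0 kcal/mol; both barriers are in electronic energy in the gas phase.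

The medium comes last, with two continuum models for each of two solvents. The barrier, counted from the separated molecules, moves by 1.0 kcal/mol on the way from the gas phase into a conductor-like polarizable continuum model of acetonitrile, at B3LYP-D3(BJ)/def2-SVP, in electronic energy: the two values count as about the same. With the second model of that solvent, the barrier, counted from the separated molecules, falls by 1.2 kcal/mol on the way from the gas phase into the SMD (solvation model based on density) continuum model of acetonitrile, at B3LYP-D3(BJ)/def2-SVP, in electronic energy. Turning to the other solvent, the barrier, counted from the separated molecules, moves by 0.5 kcal/mol on the way from the gas phase into a conductor-like polarizable continuum model of toluene, at B3LYP-D3(BJ)/def2-SVP, in electronic energy: the two values count as about the same. With its second model, the barrier, counted from the separated molecules, moves by 0.6 kcal/mol on the way from the gas phase into the SMD (solvation model based on density) continuum model of toluene, at B3LYP-D3(BJ)/def2-SVP, in electronic energy: the two values count as about the same.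

Where does the step lead? The path closes with a -43.9 kcal/mol reaction energy at B3LYP-D3(BJ)/def2-SVP in the gas phase, in electronic energy, between the minima at the two ends of the path. The step ends with a -44.9 kcal/mol reaction energy at ωB97M-V/def2-TZVP//B3LYP-D3(BJ)/def2-SVP in the gas phase, in electronic energy, between the minima at the two ends of the path.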